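The forecaster could see the structures, the bonds that change, the level, the medium and what was asked. It could see no number from the calculation. The reaction as drawn is `Fc1ccccc1[C:3]#[N+:8][S-:2].FC(F)[C:9]#[CH:5]>>Fc1ccccc1-[c:3]1[n:8][s:2][cH:5][c:9]1C(F)F`.

The step drawn here, read from left to right, is a 1,3-dipolar cycloaddition of a nitrile sulfide to an alkyne.

Of the two molecules, partner A is `Fc1ccccc1[C:3]#[N+:8][S-:2]`, which bears S2, C3 and N8, and partner B is `[CH:5]#[C:9]C(F)F`, which bears C5 and C9. In partner A a chain runs from C3 through N8 to S2, with a triple bond between C3 and N8 as drawn, a formal plus on N8 and a formal minus on S2. C3 carries the fluorophenyl ring. In partner B a triple bond joins C9 and C5. C9 carries the difluoromethyl group and C5 carries a hydrogen. Two bonds form, C3-C9 and S2-C5. The drawn product holds a five-membered ring.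

What might one foresee from this alone? The forecaster reasoned that the difluoromethyl group would make C5 the electrophilic end of the alkyne. Sulfur should then go to C5 and C3 to C9, a match of polarities that should bring the barrier down. The conjugated fluorophenyl group on C3 was thought to push it up slightly. The forecaster judged that a reactive dipole closing to this ring should release much energy; that release should place the transition state early, with both new bonds still long. The forecaster expected a sulfur-carbon distance beyond the carbon-carbon one because of the large, diffuse sulfur atom. The forecaster guessed one figure for the barrier and one for each forming distance.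

How high is the climb? What follows is electronic energy at ωB97M-V/def2-TZVP on geometries from B3LYP-D3(BJ)/def2-SVP in the gas phase wherever nothing else is named, with each barrier counted from the separated molecules. With the saddle point and the minima on both sides kept as optimised at B3LYP-D3(BJ)/def2-SVP, the barrier in electronic energy above the separated molecules in the gas phase comes to 3.9 kcal/mol at B3LYP-D3(BJ)/def2-SVP, 8.8 kcal/mol at M06-2X/6-311+G(d,p), 3.8 kcal/mol at PBE0-D3(BJ)/def2-SVP, 11.2 kcal/mol at ωB97X-D/def2-TZVP and 8.2 kcal/mol at ωB97M-V/def2-TZVP. The blind forecast of 12.0 kcal/mol for the barrier in electronic energy above the separated molecules at ωB97M-V/def2-TZVP//B3LYP-D3(BJ)/def2-SVP in the gas phase came out 3.8 kcal/mol too high.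

What does a surrounding medium do to that climb? Going from the gas phase to the SMD (solvation model based on density) continuum model of toluene at B3LYP-D3(BJ)/def2-SVP, in electronic energy, raises the barrier, counted from the separated molecules, by 2.3 kcal/mol. Going from the gas phase to the SMD (solvation model based on density) continuum model of acetonitrile at B3LYP-D3(BJ)/def2-SVP, in electronic energy, raises the barrier, counted from the separated molecules, by 3.3 kcal/mol.

What does the whole step release? The two sides are separated by a reaction energy in electronic energy between the separate, relaxed molecules of the two sides at ωB97M-V/def2-TZVP//B3LYP-D3(BJ)/def2-SVP in the gas phase that comes to -91.6 kcal/mol.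

What does each partner pay to reach the saddle point? The electronic distortion energy of partner B at B3LYP-D3(BJ)/def2-SVP in the gas phase, 9.6 kcal/mol, is smaller than that of partner A, 12.0 kcal/mol. Against that cost stands an electronic interaction energy of -17.8 kcal/mol between the two distorted partners at the transition state at B3LYP-D3(BJ)/def2-SVP in the gas phase.

Which pair of frontier orbitals lies closer? The gap from the HOMO of partner A to the LUMO of partner B at B3LYP-D3(BJ)/def2-SVP, 5.7 eV, is smaller than the gap from the HOMO of partner B to the LUMO of partner A at B3LYP-D3(BJ)/def2-SVP, 6.4 eV.

How long are the forming bonds at the saddle point? The optimised structure has C3-C9 measuring 2.41 Å at the transition state. The forecast of 2.30 Å for C3-C9 came out 0.11 Å too short, which counts as a hit. On the sulfur side the calculation has S2-C5 measuring 2.62 Å. The forecast of 2.50 Å for S2-C5 came out 0.12 Å too short, which counts as a hit. Where the path ends, the two bonds stand as C3-C9 measuring 1.45 Å at the product end of the path and S2-C5 measuring 1.72 Å.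

What motion carries the system across? The path has a single stage, and the saddle point has a single imaginary frequency of 332i cm-1. Of the stretching of the two forming bonds in the imaginary mode, C3-C9 makes up 70%.

How far have the bonds come at that point? The charges are IAO charges and the bond orders are of Wiberg's kind, in the IAO basis, at B3LYP-D3(BJ)/def2-SVP. The saddle point holds C3-C9 with a bond order of 0.20 at the transition state and S2-C5 with a bond order of 0.26. Beside them stand C3-N8 with a bond order of 2.18 and C9-C5 with a bond order of 2.60. C3-C9 stands at 17% of its change in bond order, and S2-C5 stands at 21% of its change in bond order. On average the two forming bonds stand at 19% of their change in bond order. S2-C5 and C3-C9 are about equally far along at the transition state, with a synchronicity of 0.89 at the transition state. The blind forecast that the transition state would be early holds: the transition state is early.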